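Which bonds have to be made and broken in `C=[C:3]=[CH:5][C:8](=[O:6])[NH:4]C>>C=[C:3]([CH:5]=[C:8]=[O:6])[NH:4]C`? N4-C3 has to form and N4-C8 has to break: the nitrogen atom N4 leaves C8 and is bound to C3 instead.

A class means here the same pattern of bonds that form, break or change their order, between the same elements; its members are steps of two public data sets, computed anew.

What is the reactant? It is a secondary amide built on an allene. A chain of four carbon atoms runs from a terminal methylene group through C3 and C5 to C8. The methylene carbon is double-bonded to C3, and C3 is double-bonded to C5, which makes C3 the middle carbon of the allene, with no hydrogen on it. C5 bears one hydrogen and is single-bonded to C8. C8 is the carbonyl carbon: it is double-bonded to O6 and single-bonded to N4. N4 bears one hydrogen and one methyl group, and both stay on it throughout the step.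

What is new in the product? The product is a ketene with an amino group on its vinyl side. C5-C3 drops to a single bond, and C8-C5 rises to a double bond, which gives the cumulated chain C5, C8, O6. C8-O6 is drawn as a double bond on both sides of the reaction. C3 now bears the methylene group, still double-bonded to it, along with C5 and N4. C8 bears no nitrogen any more.

What shape do the reacting atoms take at the transition state? Four of the five labelled atoms form a ring there: N4, C3, C5 and C8. C8-O6, a bond that changes, lies outside that ring.

The geometries come from B3LYP-D3(BJ)/def2-SVP; the barriers, electronic energies in the gas phase, count from the minimum at the reactant end of the path. The barrier of this step: 41.5 kcal/mol at B3LYP/def2-SVP; 40.5 kcal/mol at B3LYP-D3(BJ)/def2-SVP; the move, -1.0 kcal/mol. The 181 steps of its class computed alike show -0.4 kcal/mol in the median for that change, eight of ten between -1.1 kcal/mol and +0.1 kcal/mol: this step lies inside that span. Between B3LYP/def2-SVP and B3LYP-D3(BJ)/def2-SVP the class's median move is small, -0.4 kcal/mol: on a next step of this class computed alike it is the allowance that counts: 0.7 kcal/mol around the barrier at B3LYP/def2-SVP with the median added, as in eight of ten or more of these steps. For this step too the sum came within the allowance: 41.1 kcal/mol, 0.6 kcal/mol from its barrier at B3LYP-D3(BJ)/def2-SVP; taken as it is, the barrier at B3LYP/def2-SVP misses that at B3LYP-D3(BJ)/def2-SVP by 1.0 kcal/mol; this step is one of the 181 steps counted.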